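Which bonds change in the step `C/[C:1](N)=[N:3]\[NH:5][C:4](=O)O>>C[C@:1]1(N)[N:3]([C:4](=O)O)[NH:5]1`, and how high is its barrier? In the reactant `C/[C:1](N)=[N:3]\[NH:5][C:4](=O)O`, C1 bears a methyl group and an amino group and is joined by a double bond to N3. N3 is linked by a single bond to N5, and N5 bears one hydrogen and the carbonyl carbon C4, which holds a doubly bonded oxygen and a hydroxyl group. In this step, as in every member of its class, two carbon-nitrogen bonds form, a carbon-nitrogen bond breaks and a carbon-nitrogen double bond becomes a single bond; the members are steps that start from one molecule, all from a public data set and recomputed here. For the class it counts which bonds change and which of them share an atom, nothing else in the molecule; no member has more than 10 non-hydrogen atoms.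

The new bond N5-C1 links N5 to the carbon of the double bond. The new bond C4-N3 joins the carbonyl carbon to the nitrogen end of that double bond. N5-C4 breaks, and C1-N3 drops to a single bond. At the saddle point the reacting atoms form a ring of four atoms. The product `C[C@@:1]1(N)[NH:5][N:3]1[C:4](=O)O` has a new three-membered ring of C1, N3 and N5. C1 is now a stereocentre, drawn with one configuration and bearing two ring nitrogens beside its methyl and amino groups. N3 now carries the carbonyl carbon C4 with its oxygen and hydroxyl group, and N5 bears its hydrogen as the one atom outside the ring.

In this class one molecule passes through the saddle point; its barriers here are measured from the minimum at the reactant end of the path, at B3LYP-D3(BJ)/def2-SVP, gas phase, on that level's own geometries and harmonic frequencies. The zero-point energy is the vibrational energy left at absolute zero; the saddle point's share less the starting point's is added to the electronic barrier. In electronic energy the barrier is 78.2 kcal/mol, with zero-point energy 75.9 kcal/mol: this step's correction comes to -2.3 kcal/mol. 97 of this class's steps give a median correction of -1.9 kcal/mol; their middle four fifths span -3.4 kcal/mol to -1.0 kcal/mol; the step told here lies inside that range. With 1.9 kcal/mol taken off, the electronic barrier met the barrier with zero-point energy within 1.5 kcal/mol in at least four of five counted steps; the same serves for a further step of the class. Here: 76.3 kcal/mol with the median correction, 75.9 kcal/mol by the calculation: 0.4 kcal/mol apart, inside the margin.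

How often such an estimate holds was counted on some computed cases of the class; for further cases it may hold less often.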